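At the reactant end of the path, with every bond still as drawn, the step starts from the two molecules of `C/[N+:3]([CH2-:4])=[CH:8]\[C:7](C)=O.N#CC[CH:5]=[CH2:1]>>C[N:3]1[CH2:4][CH2:1][C@H:5](CC#N)[C@@H:8]1[C:7](C)=O`. As drawn, from left to right, this step is a 1,3-dipolar cycloaddition of an azomethine ylide to an alkene.

The ylide, `C/[N+:3]([CH2-:4])=[CH:8]\[C:7](C)=O`, has its three-atom reacting unit in C4, N3 and C8. C4 is a methylene end and carries the formal negative charge. N3 carries the formal positive charge, a methyl group and a double bond to C8. C8 bears one hydrogen and an acetyl group, whose carbonyl carbon is C7. A carbonyl group therefore stands directly on one end of the ylide, while the other end, C4, bears nothing but its two hydrogens. The alkene, `N#CC[CH:5]=[CH2:1]`, has its double bond between C1 and C5. C1 is a terminal methylene carbon with two hydrogens. C5 bears one hydrogen and a cyanomethyl group, which places a methylene carbon between C5 and the cyano group.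

Two bonds form between these molecules, and none breaks. C8-C5 forms between the acetyl-bearing end of the ylide and the substituted carbon of the alkene. C4-C1 forms between the two methylene ends. C5-C1 drops to a single bond. The product, `C[N:3]1[CH2:4][CH2:1][C@H:5](CC#N)[C@@H:8]1[C:7](C)=O`, holds a five-membered ring, a pyrrolidine, and reading round it gives N3, C4, C1, C5 and C8. In this ring N3 has three single bonds, to its methyl group, to C4 and to C8, and the formal charges of the ylide are gone. Each of the carbons C4, C1, C5 and C8 now has four single bonds. C4 and C1 are ring methylene groups, side by side. C5 and C8 are neighbouring ring carbons, the one bearing the cyanomethyl group and the other the acetyl group, and both are drawn as stereocentres with a defined configuration. The carbonyl and cyano groups are drawn the same in the product as in the reactants. The transition state of this path has the endo shape, with the acetyl carbonyl group s-cis to the ylide's N3-C8 double bond.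

Energies are electronic, at B3LYP-D3(BJ)/def2-SVP in the gas phase, counted from the complex of the two partners; how far a bond has come means the share made of its change in Wiberg bond order between the path's two ends. This step's barrier is 8.5 kcal/mol and its reaction energy -37.4 kcal/mol. The saddle point has C8-C5 at 2.56 Å (bond order 0.23) and C4-C1 at 2.16 Å (bond order 0.41). The 258 steps of its class, computed alike, have a median of 27% for how far the two forming bonds have come at the saddle point, and eight of ten lie between 20% and 30%; here it is 31% on the mean: this step lies at the upper edge of that span, within a point of its end. Up to a reaction energy of -43.0 kcal/mol, their median, these steps make up the more downhill half, with saddle points at a median of 26%; the other half at 27%: within a point of each other: in this class the two halves do not part; this step is of the less downhill half. Beside two other classes computed alike, from the most downhill on, each with its median reaction energy and the median of how far the bonds have come at its saddle points: this step's class, 258 steps: -43.0 kcal/mol, 27%; a cycloreversion of a primary ozonide to a carbonyl oxide and a carbonyl compound, 32 steps: -10.1 kcal/mol, 54%; a [2+2] cycloreversion of a beta-lactone to a ketene and a carbonyl compound, 143 steps: +25.4 kcal/mol, 62%. On a next step of this step's class allow for 7 points to either side of the class's median: eight of ten or more of its steps lie within that. B3LYP-D3(BJ)/def2-SVP puts this step's reaction energy too high: on the same geometries ωB97M-V/def2-TZVP gives -46.4 kcal/mol. At ωB97M-V/def2-TZVP the median reaction energy for this step's class would be about -52 kcal/mol in place of -43.0 kcal/mol.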